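Groups at the reacting atoms, read off the drawing: `COC(=O)[C@:2]12C[C@H](C(N)=O)[C@H:6]([CH:3]=[CH:7]1)[O:4][C:9]2=O>>COC(=O)[C:2]1=[CH:7][CH:3]=[CH:6][C@@H](C(N)=O)C1.O=[C:9]=[O:4]`. As drawn, from left to right, this step is a retro-Diels-Alder loss of carbon dioxide from the bicyclic adduct of a 2-pyrone and an alkene.

Start at C2, a quaternary bridgehead: it bears the methyl ester group and is bonded to C7, to C9 and to an unlabelled methylene carbon. The opposite bridgehead is C6, which bears one hydrogen and is bonded to C3, to O4 and to an unlabelled ring carbon carrying the primary amide group. That amide-bearing carbon and the methylene form one two-atom bridge between C2 and C6. C7 and C3, each with one hydrogen, form another, and they share the double bond of the reactant. The remaining bridge is C9 and O4: C9 is a carbonyl carbon bonded to C2 and to O4, and O4 is bonded to C6.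

Two bonds break in this step: C2-C9 and C6-O4. The bridge of C9 and O4 leaves as carbon dioxide, where O4-C9 rises to a double bond. In the six-membered carbon ring that remains, C2-C7 rises to a double bond, C3-C6 rises to a double bond and C7-C3 drops to a single bond. C2 is now a doubly bonded ring carbon bearing the ester group, and C6 is a doubly bonded ring carbon next to the carbon with the amide group.

Measured from the reactant at its lowest located minimum, the two barriers share one level, B3LYP-D3(BJ)/def2-SVP in the gas phase, which also gave geometries and harmonic frequencies; in this class one molecule passes through the saddle point. To the electronic barrier is added the change in zero-point energy, the energy that a molecule's vibrations keep even at absolute zero. The electronic barrier of this step, 29.1 kcal/mol, becomes 26.8 kcal/mol with zero-point energy: the correction amounts to -2.3 kcal/mol. The class is counted over 413 steps: their median correction is -2.6 kcal/mol, and four in five of them fall between -2.7 kcal/mol and -2.4 kcal/mol; the step told here lies over that range. To estimate a further step of this class, take 2.6 kcal/mol off its electronic barrier and expect to be within 0.2 kcal/mol, as for at least four in five counted steps. Applied here the rule yields 26.5 kcal/mol, the calculation 26.8 kcal/mol; that leaves 0.3 kcal/mol, which is outside the margin. With the geometries unchanged, a better level, ωB97M-V/def2-TZVP, gives this step an electronic barrier of 36.7 kcal/mol.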